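Which groups sit on the reacting atoms? Read them off the reaction as drawn: `FC(F)(F)c1ccc([N:8]=[N+:6]=[N-:1])cc1.FC(F)(F)[C:9]#[N:5]>>FC(F)(F)c1ccc(-[n:8]2[n:6][n:1][n:5][c:9]2C(F)(F)F)cc1`. As drawn, from left to right, this step is a 1,3-dipolar cycloaddition of an organic azide to a cyano group.

Take the left-hand molecule, `FC(F)(F)c1ccc([N:8]=[N+:6]=[N-:1])cc1`. It is a benzene ring with two substituents para to each other, a trifluoromethyl group and an azide chain. What does the chain hold? Three nitrogens in a row: N8 is bonded to the benzene ring, N6 in the middle carries the formal positive charge, and N1 at the end carries the formal negative charge and bears no further group. Now the partner, `FC(F)(F)[C:9]#[N:5]`. It is a cyano group, C9 triple-bonded to N5, with a trifluoromethyl group on C9; N5 bears no further group.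

Which bonds must form? Two: N8-C9 forms, joining the aryl-bearing end of the azide to the carbon of the cyano group, and N1-N5 forms, joining the two open ends. What is new in the product, `FC(F)(F)c1ccc(-[n:8]2[n:6][n:1][n:5][c:9]2C(F)(F)F)cc1`? A five-membered ring of four nitrogens and one carbon, closed by those two bonds. N8 now bears the aryl group as a ring substituent, and C9 bears the trifluoromethyl group. N6-N1, drawn double in the azide, and C9-N5, drawn triple in the partner, are ring bonds there.

Both barriers count from the separated molecules, at B3LYP-D3(BJ)/def2-SVP in the gas phase, with geometries and harmonic frequencies of that level; in this class two molecules meet at the saddle point. To the electronic barrier is added the change in zero-point energy, the energy that a molecule's vibrations keep even at absolute zero. On this step a correction of +0.8 kcal/mol links the electronic barrier, 16.1 kcal/mol, to the barrier with zero-point energy, 16.9 kcal/mol. A median correction of +0.9 kcal/mol comes from 31 counted steps of the class; the range +0.7 kcal/mol to +1.1 kcal/mol covers four of five; the step told here lies inside that range. Adding 0.9 kcal/mol to the electronic barrier of each of these steps gave the one with zero-point energy to within 0.2 kcal/mol in at least four cases in five: the margin to keep. Here: 16.1 kcal/mol plus 0.9 kcal/mol makes 17.0 kcal/mol, against 16.9 kcal/mol computed: 0.1 kcal/mol apart, inside the margin.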